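On the board stand two drawings, `[H]/N=[C:13]1\[O:7][CH2:8][C@H:5]2C[C@@H:2]12>>N=[C:13]=[CH:2]C[CH2:5][CH:8]=[O:7]` for the first reaction and `C[O:3][C@@H:6](N)[CH2:1][OH:9]>>C[O:3][CH2:1][C@@H:6](N)[OH:9]` for the second reaction. Which of the two stands higher, the opening of the bicyclic imine to an open-chain aldehyde or the swap of a methoxy and a hydroxyl group between neighbouring carbons, in electronic energy and in free energy, and how does the gap between them compare in those two kinds of energy?

We start with the first reaction and walk round its starting material. It is a bicycle. A five-membered ring runs through C13, O7, C8, C5 and C2, and a three-membered ring shares the C5-C2 edge, closed by one unlabelled methylene carbon. C13 carries an exocyclic imine, a carbon-nitrogen double bond with a hydrogen on the nitrogen, and it is joined to the ring oxygen O7. C8 is a methylene carbon between O7 and C5, and H8 is one of its two hydrogens. C5 and C2 are the two ring-fusion carbons, each with one hydrogen.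

Now we read across the arrow. The product is an open chain with no ring left in it. At one end sits an aldehyde, with C8 and O7 as its carbonyl group. At the other end sits a ketenimine, in which the nitrogen, C13 and C2 stand in a row joined by two double bonds. Between these two groups lie two methylene carbons: the unlabelled one, still attached to C2, and C5, which now bears two hydrogens.

Three bonds must break to get there: C8-H8 breaks, C13-O7 breaks and C5-C2 breaks. One bond is new: C5-H8 forms, so H8 moves from C8 to its neighbour C5. O7-C8 rises to a double bond, and C13-C2 rises to a double bond. With C13-O7 lost, the five-membered ring is open; with C5-C2 lost, the three-membered ring is open. Traced round, the changing bonds close on themselves: C5, H8, C8, O7, C13, C2 and back to C5. At the transition state these reacting atoms form a ring of six atoms.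

Now the second reaction. Its starting material is an open chain with no ring. A methyl group sits on O3, and O3 is attached to C6. C6 also bears an amino group and one hydrogen, and it is joined to C1. C1 is a methylene carbon carrying the hydroxyl oxygen O9.

Across the arrow the two oxygens have traded carbons. The methoxy group now stands on C1, and the hydroxyl group stands on C6 beside the amino group. C6-O3 breaks and C1-O9 breaks; C6-O9 forms and C1-O3 forms. So two bonds break and two bonds form, all four of them between carbon and oxygen. Traced round, C6, O9, C1 and O3 close on themselves, and at the transition state the reacting atoms form a ring of four atoms. The carbon-carbon bond of the chain stays in place, and the amino and methyl groups keep their partners.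

Now both drawings together. Each product is an isomer of its starting material. Each starting material bears nitrogen and oxygen, and each reaction has a carbon-oxygen bond among those that break. They part in much else. The first reaction starts from two rings and ends with none, while the second reaction has no ring at either end. The first reaction builds a carbonyl group and a ketenimine at its reacting atoms; the second reaction trades carbon-oxygen single bonds for carbon-oxygen single bonds. In the first starting material the hydrogens sit on the nitrogen and on every ring carbon apart from C13, and one of them moves. In the second starting material they sit on the methyl group, on C6, on C1, on the amino group and on O9, and each stays where it is.

Side by side on our board, one or more of the bonds that form or break in the first reaction end at a hydrogen atom, in the second reaction none does; both start from one molecule and end as one; the two are paired because their electronic barriers lie within 5.0 kcal/mol, their heavy atoms within three, they share no molecule and are not of one class.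

All barriers here stand at ωB97M-V/def2-TZVP on geometries from B3LYP-D3(BJ)/def2-SVP in the gas phase; each barrier is counted from the minimum at the reactant end of the path. A frequency calculation at B3LYP-D3(BJ)/def2-SVP gives the zero-point and thermal terms; the temperature is 298.15 K.

The first reaction's barrier in kcal/mol: electronic energy 85.0; with zero-point energy 79.1; enthalpy 79.8; free energy (harmonic, 1 atm) 78.4; free energy (low modes after Grimme, 1 M) 78.4.

The second reaction's barrier in kcal/mol: electronic energy 81.0; with zero-point energy 76.6; enthalpy 77.3; free energy (harmonic, 1 atm) 76.0; free energy (low modes after Grimme, 1 M) 76.1.

A move of the standard state from 1 atm to 1 M changes neither free-energy barrier: one species goes in and one saddle point comes out in each reaction. The low modes' treatment after Grimme moves the first reaction's barrier by 0.0 and the second's by +0.1 kcal/mol in the last step, apart from the standard state.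

The first reaction's barrier is the higher in both: by 4.0 kcal/mol in electronic energy and by 2.3 kcal/mol in free energy (low modes after Grimme, 1 M), a gap narrower by 1.7 kcal/mol. Zero-point energy gives -1.5, the step to enthalpy 0.0, the step to free energy -0.1 and the last step -0.1 kcal/mol to the first reaction's barrier less the second's; a plus raises the first reaction's barrier against the second's. Of the four steps zero-point energy moves the gap most; among pairs of this kind (a hydrogen at the changing bonds in one reaction alone; both from one molecule to one) chosen as this one is, computed alike, in which one step leads at all, it is that step in 74 of every 100. Adding zero-point energy moves the first reaction's barrier by -5.9 and the second reaction's by -4.4 kcal/mol: the first reaction's step is the lower.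

In the bicyclic starting material, C8-H8 is the bond that breaks, and it sits on the methylene carbon between O7 and C5 of the five-membered ring. As drawn, the first reaction starts with seven bonds to hydrogen, the second with nine. Above 2,500 cm-1 the first reaction has seven modes in the reactant and six at the saddle point, the second nine and nine; in both the first count equals the number of bonds to hydrogen atoms; in the first reaction one bond to hydrogen breaks, C8-H8, and one such mode is missing at the saddle point; in the second reaction none breaks and none is missing. Of the two zero-point steps the modes above 2,500 cm-1 give -4.7 in the first reaction and +0.7 kcal/mol in the second, the lower in the first reaction; all other modes together give -1.2 in the first and -5.1 kcal/mol in the second. The zero-point step is the lower where a hydrogen is among the atoms whose bonds form or break, as in 79 of 100 pairs of this kind; here every pair of the kind is counted, whichever step leads, and only the two zero-point steps are compared. Stretches of bonds to hydrogen make up the modes above 2,500 cm-1; the first reaction's saddle point has one such stretch fewer than the reactant, that of the bond to hydrogen that breaks, and that stretch's zero-point energy comes off the barrier; the modes above 2,500 cm-1 put 5.4 kcal/mol between the two zero-point steps, and all other modes together close 3.9 kcal/mol of that gap again.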